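`c1ccc([C:3]#[N+:4][N-:9][C:8](c2cccnc2)=[O:2])cc1`

Study notes, this step. C3-O2 is the bond to make, and C8-O2 and C3-N4 are the bonds that each give up one bond's worth of order, with N9-C8 taking on a second bond, all as drawn here: `c1ccc([C:3]#[N+:4][N-:9][C:8](c2cccnc2)=[O:2])cc1>>c1ccc(-[c:3]2[o:2][c:8](-c3cccnc3)[n:9][n:4]2)cc1`.

The step drawn here, read from left to right, is a ring closure of an N-acyl nitrile imine to a 1,3,4-oxadiazole.

Each side of the arrow is one molecule. The reactant is an open chain with two formal charges, plus on N4 and minus on N9. C3 is triple-bonded to N4, and C8 is a carbonyl carbon with O2 as its oxygen. The chain from C3 through N4, N9 and C8 to O2 has five atoms, and its two ends, C3 and O2, are the atoms that join.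

The product is a neutral oxadiazole, a five-membered ring with no formal charges left on it. The new C3-O2 bond closes that ring, and O2 ends up as the ring oxygen. C8-O2 drops to a single bond. N9-C8 rises to a double bond in the Kekulé drawing of the ring. C3-N4 is triple on the reactant side and double in that same drawing. In the drawing, no pair of bonded atoms comes apart: the changes at C8-O2 and C3-N4 are changes of order.

As for what sits at the reacting atoms, N4 and N9 carry no substituent. C3 carries a phenyl ring. C8 carries a pyridine ring, bonded through a carbon with one ring carbon between it and the ring nitrogen.

Energies, geometries and harmonic frequencies alike come from B3LYP-D3(BJ)/def2-SVP, gas phase; both reaction energies are taken between the reactant and the product, each at its lowest located minimum, the reactant side's energy being taken off the product side's; the class is one in which one molecule becomes another.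

In electronic energy the reaction energy is -31.6 kcal/mol, with zero-point energy -30.0 kcal/mol: this step's correction comes to +1.6 kcal/mol.

Zero-point energy is what vibrations hold even at absolute zero; the number of molecules stays the same, so no free motion is traded for vibration: the correction comes from vibrations that have grown stiffer or softer.

Leaving the class aside and counting all 14,077 computed steps in which one molecule becomes another, none larger than 26 non-hydrogen atoms, the corrections centre on a median of 0.0 kcal/mol, with four in five between -0.9 kcal/mol and +1.8 kcal/mol; so a step of no known class is estimated by its electronic reaction energy unchanged, with 1.8 kcal/mol as the margin.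

Counting this class alone, 134 steps give a median correction of +1.6 kcal/mol, four in five between +1.5 kcal/mol and +1.9 kcal/mol; this step lies inside that range.

On a further step of the class the estimate of the reaction energy with zero-point energy is its electronic reaction energy plus 1.6 kcal/mol, give or take 0.3 kcal/mol, as far as that range reaches from the median; the margins told here describe the correction's spread, not the reaction energy's accuracy.

On this step the coarser rule adds nothing: -31.6 kcal/mol against -30.0 kcal/mol computed, 1.6 kcal/mol apart, inside the coarser rule's margin of 1.8 kcal/mol.

With the class's median, -31.6 kcal/mol plus 1.6 kcal/mol, the estimate for this step, -30.0 kcal/mol, meets the computed value to the tenth; the nearer estimate is the class's. B3LYP-D3(BJ)/def2-SVP puts this step's electronic reaction energy too high: on the same geometries ωB97M-V/def2-TZVP gives -39.9 kcal/mol.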